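Two bonds have to be made in `CC(C)/[CH:9]=[S+:8]/[O-:3].C[C:4]#[C:6]C1OCCO1>>CC(C)[C@@H:9]1[S:8][O:3][C:6](C2OCCO2)=[C:4]1C`, C9-C4 and O3-C6; what has to be broken to make them?

The step drawn here, read from left to right, is a 1,3-dipolar cycloaddition of a sulfine (a thiocarbonyl oxide) to an alkyne.

What does each molecule bring? The sulfine `CC(C)/[CH:9]=[S+:8]/[O-:3]` has a chain of three atoms, C9, S8 and O3. C9 carries one hydrogen and an isopropyl group and is drawn with a double bond to S8. S8 carries the formal positive charge, and O3, bonded to S8, carries the formal negative charge. The alkyne `C[C:4]#[C:6]C1OCCO1` has a triple bond between C4 and C6. C4 carries a methyl group. C6 carries a dioxolane ring, attached through the ring carbon that stands between its two oxygens.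

Which atoms meet? C9 of the sulfine bonds to C4, the methyl end of the alkyne. O3 bonds to C6, the end with the dioxolane ring. Each end of the three-atom chain thus finds one end of the alkyne.

What becomes of the bonds already there? As drawn, none is broken outright. C9-S8 drops to a single bond. C4-C6, a triple bond in the alkyne, becomes a double bond. S8-O3 is drawn single on both sides.

What is new in the product? The product `C[C:4]1=[C:6](C2OCCO2)[O:3][S:8][C@H:9]1C(C)C` holds a new five-membered ring of C9, C4, C6, O3 and S8, and it is drawn without formal charges. C9 is now a stereocentre that bears its hydrogen and its isopropyl group, C4 keeps its methyl group, and C6 bears the dioxolane ring and O3.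

Electronic energies in the gas phase, barriers from the separated molecules; both levels on geometries from B3LYP-D3(BJ)/def2-SVP. At B3LYP-D3(BJ)/def2-SVP this step's barrier is 11.7 kcal/mol, at B3LYP-D3(BJ)/def2-TZVP 20.1 kcal/mol: a move by +8.4 kcal/mol. The class's own record, 511 steps computed alike: a median move of +8.2 kcal/mol, eight of ten from +6.9 kcal/mol to +9.8 kcal/mol: this step lies inside that span. What to allow for on a next step of this class computed alike: 1.6 kcal/mol around the barrier at B3LYP-D3(BJ)/def2-SVP with the class's median added, as in eight of ten or more of these steps. For this step too the sum came within the allowance: 19.9 kcal/mol, 0.2 kcal/mol from its barrier at B3LYP-D3(BJ)/def2-TZVP.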